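A: In `c1cc(c(Cl)cc1)Cc1c([c:2]c(OC[CH:3]=[CH2:9])c(c1)O)-c1cc(c2c(cc(O)cc2o1)O)=O>>c1cc(Cc2cc(O)c3OC[CH:3][CH2:9][c:2]3c2-c2oc3c(c(=O)c2)c(O)cc(O)c3)c(cc1)Cl`, C2 is the ring carbon that bears no hydrogen and carries the unpaired electron. One neighbour of C2 bears the allyloxy oxygen, and the other bears the fused ring system with the carbonyl group. The chlorobenzyl group stands on the next ring carbon past that one, and a hydroxyl group stands beside the allyloxy carbon.

B: And the allyl chain?

A: Its oxygen holds a methylene group, then comes C3, doubly bonded to the terminal C9.

B: Which bonds change?

A: C9-C2 forms, and C9-C3 falls to a single bond. Nothing breaks as drawn. In the product, C3 carries the unpaired electron. As drawn, the step is an attack of an aryl radical on an allyl group that makes a six-membered ring.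

B: How far apart are C9 and C2 at the saddle, and how long is C9-C3 there?

A: The calculation yields C9-C2 at 2.34 Å at the saddle, with C9-C3 measuring 1.34 Å in the transition structure.

B: What are the lengths on either side of it?

A: For the alkene bond, the calculation puts a C9-C3 distance of 1.32 Å in the path's first minimum. Opposite it stand a C9-C2 distance of 1.51 Å at the product end and a C9-C3 distance of 1.48 Å at the path's product end.

B: How high is the barrier, and where does the step finish?

A: For the energies, numbers mean gas-phase electronic energy, measured from the starting minimum. Geometries and energies stem from the neural network potential OrbMol v2. The ring closure has a barrier that comes to 4.8 kcal/mol. For the two sides, there is a reaction energy that comes to -39.2 kcal/mol from the first minimum to the last. The barrier is that of a single initial conformer. The potential stands in for ωB97M-V in def2-TZVPD.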